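Consider the step as drawn: `CC(=O)[N-:9]/[N+:6](C)=[N:8]/C(F)F.C[C:1]#[CH:4]>>CC(=O)[N:9]1[N:6](C)[N:8](C(F)F)[C:1](C)=[CH:4]1`. In the dipole, the acetyl group sits on the anionic N9, a methyl group on the cationic central N6, and the difluoromethyl group on N8. In the alkyne, C1 bears a methyl group and C4 a hydrogen. Two bonds form, N8-C1 and N9-C4. N8-N6 drops to a single bond, and C1-C4 goes from a triple to a double bond as drawn. The product holds a five-membered ring.

The step drawn here, read from left to right, is a 1,3-dipolar cycloaddition of an azimine to an alkyne.

The forecaster reasoned that the acetyl group on N9 pulled anionic charge into the carbonyl and brought the frontier orbitals of the dipole closer to those of the alkyne. It expected the distortion on the way to the transition state to lie mainly in bending the alkyne and in the approach of the two termini. The forecaster judged the azimine a reactive dipole. It expected a barrier beneath that of an azide cycloaddition. The forecaster reasoned that two new nitrogen-carbon bonds would replace a carbon-carbon pi bond and a weak nitrogen-nitrogen pi bond. It reasoned that a weakly stabilised dipole would have scant stabilisation to lose. It expected a strongly exothermic step.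

To put a height on the saddle point, a convention comes in: unless something else is named, an energy here is an electronic energy at ωB97M-V/def2-TZVP on geometries from B3LYP-D3(BJ)/def2-SVP in the gas phase, and a barrier is counted from the separated molecules. The calculation finds a 15.1 kcal/mol barrier in electronic energy above the separated molecules at ωB97M-V/def2-TZVP//B3LYP-D3(BJ)/def2-SVP in the gas phase. As for the height of that saddle point, the blind forecast of 12.0 kcal/mol for the barrier in electronic energy above the separated molecules at ωB97M-V/def2-TZVP//B3LYP-D3(BJ)/def2-SVP in the gas phase lies 3.1 kcal/mol under the calculated value.

This is one number among several for the same structure. With zero-point energy included, the count shows a 16.6 kcal/mol barrier in electronic energy with zero-point energy above the separated molecules at ωB97M-V/def2-TZVP//B3LYP-D3(BJ)/def2-SVP in the gas phase. Enthalpy brings a 15.8 kcal/mol barrier in enthalpy above the separated molecules at ωB97M-V/def2-TZVP//B3LYP-D3(BJ)/def2-SVP in the gas phase.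

The free energy of activation is the free energy of the saddle point minus that of the starting state, at a stated temperature and standard state. The harmonic treatment yields a 28.9 kcal/mol barrier in free energy (harmonic, 1 atm) above the separated molecules at ωB97M-V/def2-TZVP//B3LYP-D3(BJ)/def2-SVP in the gas phase. Treating the low modes after Grimme gives a 28.8 kcal/mol barrier in free energy (low modes after Grimme, 1 atm) above the separated molecules at ωB97M-V/def2-TZVP//B3LYP-D3(BJ)/def2-SVP in the gas phase. A change of standard state gives a 27.1 kcal/mol barrier in free energy (harmonic, 1 M) above the separated molecules at ωB97M-V/def2-TZVP//B3LYP-D3(BJ)/def2-SVP in the gas phase. With the low modes treated after Grimme once more, that standard state brings a 27.0 kcal/mol barrier in free energy (low modes after Grimme, 1 M) above the separated molecules at ωB97M-V/def2-TZVP//B3LYP-D3(BJ)/def2-SVP in the gas phase.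

The count can also start from the complex that the two partners form. From that minimum the calculation has a 20.0 kcal/mol barrier in electronic energy above the complex of the two partners at ωB97M-V/def2-TZVP//B3LYP-D3(BJ)/def2-SVP in the gas phase. The same starting point, in free energy, yields a 22.5 kcal/mol barrier in free energy (low modes after Grimme, 1 M) above the complex of the two partners at ωB97M-V/def2-TZVP//B3LYP-D3(BJ)/def2-SVP in the gas phase.

Counted from the complex of the two partners the barrier in electronic energy at B3LYP-D3(BJ)/def2-SVP in the gas phase is 8.0 kcal/mol higher than counted from the separated molecules. Keep basis-set superposition in mind: with a double-zeta basis, partners that sit close use each other's basis functions, so the complex and the saddle point both come out a few kcal/mol too low relative to the separated molecules.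

The path ends at the ring product. The two sides show a reaction energy in electronic energy between the separate, relaxed molecules of the two sides at ωB97M-V/def2-TZVP//B3LYP-D3(BJ)/def2-SVP in the gas phase that comes to -70.0 kcal/mol. On the overall energy of the step, the blind forecast of -45.0 kcal/mol for the reaction energy in electronic energy between the separate, relaxed molecules of the two sides at ωB97M-V/def2-TZVP//B3LYP-D3(BJ)/def2-SVP in the gas phase lies 25.0 kcal/mol over the calculated value. The path has a reaction energy in electronic energy between the minima at the two ends of the path at ωB97M-V/def2-TZVP//B3LYP-D3(BJ)/def2-SVP in the gas phase that comes to -60.5 kcal/mol. The geometry method gives a reaction energy in electronic energy between the minima at the two ends of the path at B3LYP-D3(BJ)/def2-SVP in the gas phase that comes to -57.7 kcal/mol.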